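The groups on the reacting atoms can be read straight off the drawing: `O=[S@@:5]1[CH2:8][C:1](c2ccncc2)=[CH:9][CH2:2][O:3]1>>O=[S:5]=[O:3].c1cc([C:1](=[CH2:8])[CH:9]=[CH2:2])ccn1`. C1 carries a pyridine ring, joined through the ring carbon opposite the nitrogen. C9, the other end of the carbon-carbon double bond, holds one hydrogen. C8 and C2 are both methylene carbons. C8 lies between S5 and C1, which puts the carbon on sulfur right next to the carbon that bears the pyridine ring. C2 lies between O3 and C9, which puts the carbon on oxygen next to the carbon with the single hydrogen. S5 bears a doubly bonded oxygen outside the ring, along with its ring bonds to C8 and O3, and the drawing gives S5 a fixed configuration. O3 carries no group of its own; it links S5 to C2. The starting material `O=[S@@:5]1[CH2:8][C:1](c2ccncc2)=[CH:9][CH2:2][O:3]1` is thus a six-membered ring of S5, C8, C1, C9, C2 and O3.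

As drawn, from left to right, this step is a retro-hetero-Diels-Alder loss of sulfur dioxide from a sultine to a diene.

Two bonds break: C8-S5 and C2-O3. One molecule goes in and two come out. Sulfur leaves with both of its oxygens as sulfur dioxide, `O=[S:5]=[O:3]`. O3-S5 rises to a double bond, so S5 ends up with two doubly bonded oxygens. Sulfur dioxide has no stereocentre, so the configuration drawn at S5 ends with this step. The four carbons stay joined in one chain, running C8, C1, C9, C2. C8-C1 rises to a double bond, C9-C2 rises to a double bond, and C1-C9 drops to a single bond. What remains is the diene `[CH2:2]=[CH:9][C:1](=[CH2:8])c1ccncc1`, with its two methylene ends at C8 and C2. The pyridine ring stays on C1, now an inner carbon of the diene, and C9 keeps its one hydrogen as the other inner carbon. The pyridine ring is drawn alike on both sides of the reaction.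

How far a bond has come means the share that it has made of its change in Wiberg bond order between the path's two ends; energies are electronic, at B3LYP-D3(BJ)/def2-SVP, in the gas phase, counted from the minimum at the reactant end of the path. The barrier comes to 19.4 kcal/mol, the reaction energy to +9.9 kcal/mol. At the saddle point C8-S5 measures 2.23 Å (bond order 0.44) and C2-O3 measures 2.00 Å (bond order 0.37). On the mean the two breaking bonds have come 58% of their way at the saddle point; the 276 steps of its class computed alike show a median of 55%, eight of ten between 53% and 57%: this step lies at the upper edge of that span, within a point of its end. These steps split at their median reaction energy, +7.3 kcal/mol: the less uphill half has its saddle points at a median of 54%, the other half at 56%: in this class the bonds have come less far at the saddle points of the less uphill steps; this step is of the more uphill half. Beside two other classes computed alike, from the most downhill on, each with its median reaction energy and the median of how far the bonds have come at its saddle points: a 1,3-dipolar cycloaddition of a nitrile imine to an alkyne, 163 steps: -107.9 kcal/mol, 15%; a Chapman rearrangement, 144 steps: -18.8 kcal/mol, 46%; this step's class, 276 steps: +7.3 kcal/mol, 55%. Eight of ten or more of the steps of this step's class keep within 2 points of its median; allow for as much on a next step of the class; less far the less uphill that next step is.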